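Question: for the rearrangement `C[C:1](N)([C:3](N)=[CH2:5])[NH2:8]>>C[C:1]1(N)[CH2:5][C:3]1(N)[NH2:8]`, how high is the barrier at each of the levels applied to the one set of optimised structures, and how does each number differ from that of the level at which the structures were found?

Answer. Start with the groups around the reacting atoms in the reactant `[CH2:5]=[C:3](N)[C:1](C)(N)[NH2:8]`. C1 is a saturated carbon that carries a methyl group, two amino groups and the alkene carbon C3. One of those two amino groups is the labelled nitrogen N8. C3 bears an amino group of its own and is doubly bonded to the terminal methylene carbon C5. In the product `C[C:1]1(N)[CH2:5][C:3]1(N)[NH2:8]` the carbons C1, C3 and C5 make up a three-membered ring, and N8 now sits on C3, which thereby holds two amino groups, while C1 keeps its methyl group and one amino group.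

From this the bond changes can be read directly. C1-C5 forms and closes the carbon ring. C3-N8 forms, and C1-N8 breaks, so the amino group moves from C1 to its neighbour C3. C3-C5 drops to a single bond. At the saddle point the reacting atoms C1, N8, C3 and C5 form a ring of four atoms.

The saddle point and the minima on both sides were optimised at B3LYP-D3(BJ)/def2-SVP in the gas phase; every other level is a single point on those structures. Two questions are open. How high is the barrier of this amino shift with ring closure at each level? By how much does each of the other levels differ from the level of the geometries?

A convention comes before any energy: what follows is electronic energy at B3LYP-D3(BJ)/def2-SVP in the gas phase wherever nothing else is named, with each barrier counted from the minimum at the reactant end of the path.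

Now the barriers. Keeping the structures of the saddle point and of the minima on both sides as B3LYP-D3(BJ)/def2-SVP gave them, the barrier in electronic energy above the minimum at the reactant end of the path in the gas phase is 68.6 kcal/mol at B3LYP-D3(BJ)/def2-SVP, 68.4 kcal/mol at B3LYP/def2-SVP, 71.9 kcal/mol at M06-2X/def2-TZVP and 70.2 kcal/mol at ωB97M-V/def2-TZVP.

The reaction energies come next, in the same order of levels. At the level of the geometries the step has a reaction energy of 11.3 kcal/mol in electronic energy between the minima at the two ends of the path at B3LYP-D3(BJ)/def2-SVP in the gas phase. Leaving the dispersion correction out yields a reaction energy of 10.6 kcal/mol in electronic energy between the minima at the two ends of the path at B3LYP/def2-SVP//B3LYP-D3(BJ)/def2-SVP in the gas phase. The third level in the series gives a reaction energy of 9.9 kcal/mol in electronic energy between the minima at the two ends of the path at M06-2X/def2-TZVP//B3LYP-D3(BJ)/def2-SVP in the gas phase. The fourth gives a reaction energy of 10.5 kcal/mol in electronic energy between the minima at the two ends of the path at ωB97M-V/def2-TZVP//B3LYP-D3(BJ)/def2-SVP in the gas phase.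

What remains is the second question, the shifts of the barrier against the level of the geometries. For the uncorrected variant, going from B3LYP-D3(BJ)/def2-SVP to B3LYP/def2-SVP//B3LYP-D3(BJ)/def2-SVP, in electronic energy in the gas phase, moves the barrier, counted from the minimum at the reactant end of the path, by 0.1 kcal/mol, which counts as about the same. For the next level, going from B3LYP-D3(BJ)/def2-SVP to M06-2X/def2-TZVP//B3LYP-D3(BJ)/def2-SVP, in electronic energy in the gas phase, raises the barrier, counted from the minimum at the reactant end of the path, by 3.4 kcal/mol. Finally, going from B3LYP-D3(BJ)/def2-SVP to ωB97M-V/def2-TZVP//B3LYP-D3(BJ)/def2-SVP, in electronic energy in the gas phase, raises the barrier, counted from the minimum at the reactant end of the path, by 1.7 kcal/mol.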